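The forecaster thought at once that this would be a four-center addition and that the moving hydrogen should come straight off the vinylic carbon. I keep that in mind and read the structures myself. Partner A is `C=[CH:8]CC1C=C1`, which bears H8 and C8, and partner B is `N=[C:6]=[NH:2]`, which bears N2 and C6. The whole step is `C=[CH:8]CC1C=C1.N=[C:6]=[NH:2]>>[H]/N=[C:6](/[NH2:2])[C:8](=C)CC1C=C1`. C8 is the inner alkene carbon and carries H8. C6 is the middle carbon of the cumulene and N2 is one of its two nitrogens. The C6-C8 bond forms. The N2-H8 bond forms. The C8-H8 bond breaks. The reacting atoms C8, H8, N2 and C6 close a ring of four atoms at the transition state. The three-membered carbon ring hangs on a methylene group and takes no part in the listed changes.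

Now the rest of the forecast. The forecaster reasoned that a four-center transfer of hydrogen from carbon to nitrogen would be geometrically awkward and electronically poorly matched. It reasoned that a vinylic carbon-hydrogen bond should be hard to break and would get no help from its polarity. The barrier was therefore expected to lie above that of six-center alternatives. The forecaster thought that the electrophilic cumulene carbon would help the attack, and it thought that the remote ring would stay a spectator. For the geometry, the new carbon-carbon bond was expected to be only partly made. The breaking bond to hydrogen was expected to be stretched noticeably, with the hydrogen pictured as roughly midway between carbon and nitrogen. From these two lengths the forecaster concluded that the transition state would be central.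

I go to the geometry of the saddle point. I start with the new carbon-carbon contact. The optimised structure has a C6-C8 distance of 1.66 Å at the transition state, against a C6-C8 distance of 1.50 Å at the product end of the path. On this length, the blind forecast of 2.05 Å for C6-C8 at the transition state was 0.39 Å too long. Next the bond that lets the hydrogen go. I find a C8-H8 distance of 1.10 Å at the reactant end of the path and then a C8-H8 distance of 1.26 Å at the transition state. The forecast of 1.40 Å for C8-H8 was 0.14 Å too long, which counts as a hit. The hydrogen's other contact is N2-H8, and the saddle point shows an N2-H8 distance of 1.57 Å. So the hydrogen sits nearer to carbon than in the forecast, which pictured it roughly midway.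

How far has each bond come? I need a measure: by bond order is meant the Wiberg bond order in the IAO basis, by charge the IAO charge, at B3LYP-D3(BJ)/def2-SVP. In the calculation, C6-C8 has covered 70% of the way to its product bond order at the transition state. For the bond to nitrogen, N2-H8 has covered 25% of the way to its product bond order. For the bond being given up, C8-H8 has covered 47% of the way to its product bond order. As for the sequence, along the path N2-H8 lags behind C6-C8, and along the path C8-H8 lags behind C6-C8. Over all of them, the three forming and breaking bonds have made 47% of their change in bond order on average at the transition state. As to where the saddle point lies, the blind forecast that the transition state would be central holds: this is a central transition state.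

Now the cost. The convention: barriers are counted from the separated molecules; unless something else is named they are given in electronic energy, in the gas phase, at ωB97M-V/def2-TZVP//B3LYP-D3(BJ)/def2-SVP. I split the climb into its parts. Bending the partners into their shapes at the saddle point has a price, and the electronic distortion energy of partner A at B3LYP-D3(BJ)/def2-SVP in the gas phase, 31.0 kcal/mol, is smaller than that of partner B, 48.5 kcal/mol. Against that stands an electronic interaction energy of -23.6 kcal/mol between the two distorted partners at the transition state at B3LYP-D3(BJ)/def2-SVP in the gas phase. On the geometry's own level I read a barrier of 55.8 kcal/mol in electronic energy above the separated molecules at B3LYP-D3(BJ)/def2-SVP in the gas phase. A second functional yields a barrier of 63.0 kcal/mol in electronic energy above the separated molecules at M06-2X/def2-TZVP//B3LYP-D3(BJ)/def2-SVP in the gas phase. The reference value is a barrier of 62.2 kcal/mol in electronic energy above the separated molecules at ωB97M-V/def2-TZVP//B3LYP-D3(BJ)/def2-SVP in the gas phase. For this height, the blind forecast of 50.0 kcal/mol for the barrier in electronic energy above the separated molecules at ωB97M-V/def2-TZVP//B3LYP-D3(BJ)/def2-SVP in the gas phase was 12.2 kcal/mol too low.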